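`[Pd:2]([Br:1])(<-[P:6](C(C)(C)C)(C(C)(C)C)C(C)(C)C)[C@@H:4]([CH2:5]c1cnc(C(=O)Nc2nc(cs2)-c2ncccc2)cn1)C(=O)OC`

Next to the metal sits C4, bonded to Pd2 and carrying a methyl ester, and C4 is bonded to C5, which holds H5 and a pyrazine ring. That ring leads through an amide to a thiazole and on to a pyridine, and this whole arm stays as drawn on both sides of the step. You asked what this complex does next, and here is the step: `[Pd:2]([Br:1])(<-[P:6](C(C)(C)C)(C(C)(C)C)C(C)(C)C)[C@@H:4]([CH2:5]c1cnc(C(=O)Nc2nc(cs2)-c2ncccc2)cn1)C(=O)OC>>[PdH:2]<-1([Br:1])(<-[P:6](C(C)(C)C)(C(C)(C)C)C(C)(C)C)<-[CH:5](c2ncc(nc2)C(Nc2nc(cs2)-c2ncccc2)=O)=[CH:4]1C(=O)OC`

What happens here is the loss of a beta hydrogen from a palladium alkyl to the metal. In the starting complex Pd2 bears tri-tert-butylphosphine and bromide. Both energies and geometries were produced by OrbMol v2, which is a neural network potential. As drawn, Pd2-H5 forms, and C5-H5 breaks; C5 joins Pd2 as part of the bound alkene.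

The drawing leaves some matters open. Does the metal already feel H5 before the hydrogen moves? The drawing leaves it out, but at the start H5 and C5 are already held by Pd2, an agostic contact. Which groups face each other across the metal, and do the ligands trade places along the way? At the start C4 stands across Pd2 from P6, at the end the former H5 from Br1, and no rearranged form was computed. And how do the ester and the pyrazine ring lie on the new alkene? At the end the two groups on the bound alkene stand on one side of the double bond.

Now take the distances one atom pair at a time, keeping the three points apart in your head. Follow the travelling hydrogen first. C5-H5 goes from 1.18 Å at the start to 1.66 Å in the transition state. Pd2-H5 is 1.55 Å in the transition structure and 1.50 Å at the end. At the transition state the angle C5-H5-Pd2 is 88°, at the end 75°. Next come the two carbons that become the alkene. At the start Pd2-C5 is 2.30 Å, at the saddle point 2.23 Å. Pd2-C4 measures 2.16 Å at the transition state, against 2.03 Å at the start and 2.27 Å at the end. C4-C5 is 1.49 Å at the start, 1.41 Å in the transition structure and 1.37 Å at the end. Then look at the two ligands that stay on the metal throughout. At the transition state Pd2-P6 comes to 2.35 Å; it is 2.41 Å at the start and 2.32 Å at the end. At the transition state Pd2-Br1 reads 2.51 Å; it is 2.45 Å at the start and 2.56 Å at the end.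

With the shape in hand, turn to the energies. OrbMol v2 approximates ωB97M-V/def2-TZVPD, and a small network trained at this level on similar steps corrected the electronic energies. Zero-point energy is not part of the electronic energies, while a hydrogen moves in this step. Barriers count from the starting minimum, in gas-phase electronic energy. The step takes a climb of 4.0 kcal/mol to the saddle point. A single starting conformer underlies the barrier. The second minimum sits 2.6 kcal/mol above the first. One barrier of the step, forward or back, lies near the method's error.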